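Let me take the drawing as it stands: `[C:3]([C@@H](C)Oc1cc(Br)c(C(=O)C(=C)C)cc1)([O-:5])=O.C[CH2:4][Br:8]>>c1(Br)cc(ccc1C(=O)C(C)=C)O[C@H](C)[C:3]([O:5][CH2:4]C)=O.[Br-:8]`. The forecaster thought of the bare carboxylate before anything else. It reasoned that this anion should be a moderately strong nucleophile. It judged that a charge shared over two oxygens would make the anion much less aggressive than an alkoxide. It thought the aryloxy oxygen on the neighbouring carbon should weaken the anion slightly further. It assumed that the bromo and acyl groups on the ring would have only a small effect.

The drawing shows an SN2 attack on an alkyl halide by a carboxylate.

I read the drawing next. The substrate carries its charge on O5, which is bonded to C3. The bromoethane holds Br8 on C4. C4 also carries a methyl group. As drawn, O5-C4 forms and C4-Br8 breaks. Br8 ends up as bromide.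

Back to the forecaster. It argued that bromide would be a good leaving group. It reasoned that bromide would be a much weaker base than the carboxylate. It concluded that the step should be clearly exothermic. It inferred an early transition state from that. The methyl group on C4 should add to the barrier. From all this it guessed one figure for the barrier. The forecaster reasoned that C4-Br8 should be stretched only moderately. The forecaster expected O5-C4 to be long beside a finished ester bond.

That is the whole forecast. Now I turn to the calculation.

Both geometries and energies rest on a neural network potential, OrbMol v2. The scale is gas-phase free energy (Grimme's treatment of low modes, at 298 K and 1 atm), from the two partners' complex, save where noted.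

How high is the step? I get a barrier of 17.1 kcal/mol; the blind guess of 18.0 kcal/mol for the barrier proved 0.9 kcal/mol too high. One initial conformer stands behind the barrier.

Good. Now the bonds. The charges and the Wiberg bond orders stem from GFN2-xTB.

I take the bond orders in one go. The computation finds O5-C4 with a bond order of 0.30 at the saddle, C4-Br8 with a bond order of 0.54 and C3-O5 with a bond order of 1.41.

Then the lengths, one bond at a time. I begin with the breaking bond. Here I have C4-Br8 of length 1.98 Å at the reactant end of the path. Beside it I read C4-Br8 measuring 2.46 Å in the transition state; the forecast of 2.38 Å for C4-Br8 was 0.08 Å too short.

One bond remains, the forming one. In the ester I find an O5-C4 distance of 1.45 Å at the product end of the path. Beside it I read O5-C4 measuring 2.06 Å in the transition state; the forecast of 2.02 Å for O5-C4 turned out 0.04 Å too short. The potential was built to copy ωB97M-V/def2-TZVPD.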